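Student: How does a hydrogen get from the ring carbon to the end oxygen in this molecule, and how high is the climb?

Tutor: Start with the drawing: `CC1(C(=O)C(F)(F)F)CC[C:4](=[O+:9][O-:5])[CH2:8]C1>>C[C@@]1(C(=O)C(F)(F)F)CC[C:4]([O:9][OH:5])=[CH:8]C1`. C4 belongs to a six-membered ring and is double-bonded to O9, which bears a formal positive charge. O9 carries O5, which bears a formal negative charge. C8 is the ring methylene next to C4, and H8 sits on it. Across the ring from C4, one carbon bears a methyl group and a trifluoroacetyl group.

As drawn, from left to right, this step is a 1,4-shift of a hydrogen from the syn alkyl group of a carbonyl oxide to its end oxygen.

As drawn, H8-O5 forms and H8-C8 breaks. Between the heavy atoms, C8-C4 rises to a double bond and C4-O9 drops to a single bond. Now take the transition state. Bond orders are Wiberg bond orders in the IAO basis and charges are IAO charges, at B3LYP-D3(BJ)/def2-SVP. How long are the two bonds to H8 there, and how far has each come?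

The optimised saddle point has H8-O5 at 1.37 Å and H8-C8 at 1.34 Å at the transition state. For scale, the path has H8-C8 at 1.10 Å at the reactant end of the path and H8-O5 at 0.97 Å at the product end of the path. In bond order, the saddle point has H8-C8 with a bond order of 0.50 at the transition state and H8-O5 with a bond order of 0.36. H8-C8 has covered 44% of the way to its product bond order, and H8-O5 has covered 41% of the way to its product bond order. H8-C8 and H8-O5 are about equally far along at the transition state.

Where does this point lie between reactant and product? The saddle point is central, and the path runs in one stage.

What charge does the travelling hydrogen carry? The reactant has H8 with a charge of 0.18 e at the reactant end of the path, and the saddle point has H8 with a charge of 0.24 e at the transition state. For the receiving oxygen, the pair is O5 with a charge of -0.46 e at the reactant end of the path and O5 with a charge of -0.40 e at the transition state.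

That brings us to your second question, the height of the climb. Unless something else is named, barriers are counted from the reactant at its lowest located minimum and given in free energy (harmonic, 1 atm), in the gas phase, at ωB97M-V/def2-TZVP//B3LYP-D3(BJ)/def2-SVP. The calculation finds a 12.1 kcal/mol barrier at ωB97M-V/def2-TZVP//B3LYP-D3(BJ)/def2-SVP in the gas phase, in free energy (harmonic, 1 atm), above the reactant at its lowest located minimum.

And where does the step end? It ends with a -22.5 kcal/mol reaction energy at ωB97M-V/def2-TZVP//B3LYP-D3(BJ)/def2-SVP in the gas phase, in free energy (harmonic, 1 atm), between the reactant and the product, each at its lowest located minimum.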